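In `Fc1ccccc1[C:1]#[CH:4].C[B:3](Cl)[Cl:9]>>C[B:3](Cl)/[CH:4]=[C:1](/c1ccccc1F)[Cl:9]` the bonds to be made are C4-B3 and C1-Cl9, and the bond to be broken is B3-Cl9. C4 is the terminal alkyne carbon and still carries its hydrogen, while C1 carries the fluorophenyl ring. C4-C1 is drawn triple on the left and double on the right. Boron keeps its methyl group and its other chlorine.

The step drawn here, read from left to right, is a haloboration of an alkyne, boron and the halogen adding to one side over four centres.

The saddle point and the minima on both sides were optimised at B3LYP-D3(BJ)/def2-SVP, and every other level named below is a single point on those structures. Here the level is B3LYP-D3(BJ)/def2-SVP in the gas phase, energies are told in electronic energy and a barrier is measured from the separated molecules, save where something else is named. How high is the barrier, and what is the reaction energy? The calculation arrives at a barrier that comes to 9.2 kcal/mol in electronic energy above the separated molecules at B3LYP-D3(BJ)/def2-SVP in the gas phase and a reaction energy of -18.8 kcal/mol in electronic energy between the separate, relaxed molecules of the two sides at B3LYP-D3(BJ)/def2-SVP in the gas phase.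

Two questions stay open for each further level: what number does it give for the barrier, and how far does that number stand from the one just stated? The structures stay as they are from here on.

What does B3LYP/6-31G(d) give? The step has a barrier that comes to 13.8 kcal/mol in electronic energy above the separated molecules at B3LYP/6-31G(d)//B3LYP-D3(BJ)/def2-SVP in the gas phase and a reaction energy of -13.6 kcal/mol in electronic energy between the separate, relaxed molecules of the two sides at B3LYP/6-31G(d)//B3LYP-D3(BJ)/def2-SVP in the gas phase. Set against B3LYP-D3(BJ)/def2-SVP, B3LYP/6-31G(d)//B3LYP-D3(BJ)/def2-SVP raises the barrier, counted from the separated molecules, by 4.6 kcal/mol; both barriers are in electronic energy in the gas phase.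

What of B3LYP-D3(BJ)/6-31G(d), with the same basis set and a dispersion term in the name of the level? Here the step shows a barrier that comes to 6.7 kcal/mol in electronic energy above the separated molecules at B3LYP-D3(BJ)/6-31G(d)//B3LYP-D3(BJ)/def2-SVP in the gas phase and a reaction energy of -20.3 kcal/mol in electronic energy between the separate, relaxed molecules of the two sides at B3LYP-D3(BJ)/6-31G(d)//B3LYP-D3(BJ)/def2-SVP in the gas phase. Set against B3LYP-D3(BJ)/def2-SVP, B3LYP-D3(BJ)/6-31G(d)//B3LYP-D3(BJ)/def2-SVP lowers the barrier, counted from the separated molecules, by 2.5 kcal/mol; both barriers are in electronic energy in the gas phase.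

Now another functional, on the basis set of the geometry's own level: what does PBE0-D3(BJ)/def2-SVP give? Computed on those structures, the step has a barrier that comes to 6.7 kcal/mol in electronic energy above the separated molecules at PBE0-D3(BJ)/def2-SVP//B3LYP-D3(BJ)/def2-SVP in the gas phase and a reaction energy of -21.9 kcal/mol in electronic energy between the separate, relaxed molecules of the two sides at PBE0-D3(BJ)/def2-SVP//B3LYP-D3(BJ)/def2-SVP in the gas phase. Set against B3LYP-D3(BJ)/def2-SVP, PBE0-D3(BJ)/def2-SVP//B3LYP-D3(BJ)/def2-SVP lowers the barrier, counted from the separated molecules, by 2.5 kcal/mol; both barriers are in electronic energy in the gas phase.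

Two levels remain, and they share a basis set of their own. Where does M06-2X/def2-TZVP place the saddle point? The answer is a barrier that comes to 17.4 kcal/mol in electronic energy above the separated molecules at M06-2X/def2-TZVP//B3LYP-D3(BJ)/def2-SVP in the gas phase, beside a reaction energy of -13.6 kcal/mol in electronic energy between the separate, relaxed molecules of the two sides at M06-2X/def2-TZVP//B3LYP-D3(BJ)/def2-SVP in the gas phase. Set against B3LYP-D3(BJ)/def2-SVP, M06-2X/def2-TZVP//B3LYP-D3(BJ)/def2-SVP raises the barrier, counted from the separated molecules, by 8.2 kcal/mol; both barriers are in electronic energy in the gas phase.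

And ωB97M-V/def2-TZVP, the last one? For this step the calculation has a barrier that comes to 13.6 kcal/mol in electronic energy above the separated molecules at ωB97M-V/def2-TZVP//B3LYP-D3(BJ)/def2-SVP in the gas phase, beside a reaction energy of -14.9 kcal/mol in electronic energy between the separate, relaxed molecules of the two sides at ωB97M-V/def2-TZVP//B3LYP-D3(BJ)/def2-SVP in the gas phase. Set against B3LYP-D3(BJ)/def2-SVP, ωB97M-V/def2-TZVP//B3LYP-D3(BJ)/def2-SVP raises the barrier, counted from the separated molecules, by 4.4 kcal/mol; both barriers are in electronic energy in the gas phase.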